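`C[N+:2]([C-:1](Cl)[CH:6]=[CH2:4])=[CH2:8]>>C[N:2]1[C:1](Cl)=[CH:6][CH2:4][CH2:8]1`

`C[N+:2]([C-:1](c1ccc([N+](=O)[O-])cc1)[CH:6]=[CH2:4])=[CH2:8]>>C[N:2]1[C:1](c2ccc([N+](=O)[O-])cc2)=[CH:6][CH2:4][CH2:8]1`

The two reactions drawn here belong to one class: read from left to right, each is a 1,5-electrocyclisation of a C-vinyl azomethine ylide.

What stays the same in the chloro member and the 4-nitrophenyl member is the reacting skeleton, the chain C8, N2, C1, C6, C4. N2 carries a methyl group and the positive charge, and it has a double bond to C8, a methylene end. C1 carries the negative charge and is joined to N2 and C6. C6 has a double bond to C4, the other methylene end.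

The new bond in both reactions is C8-C4, and it closes the ring. C1-C6 rises to a double bond. N2-C8 drops to a single bond, and C6-C4 drops to a single bond. As drawn, no bond breaks. The charges on N2 and C1 are gone from the product.

The one thing changed is the group on C1: a chlorine atom in the chloro member, a nitro-bearing benzene ring in the 4-nitrophenyl member. In that ring the nitro group stands on the carbon opposite the one bound to C1. C1 is neither end of the new bond. It sits in the middle of the chain, two bonds from C8 and two bonds from C4, and its bond to C6 is one of those that change.

Each product is a neutral ring of five atoms. In it, N2 keeps its methyl group, C1 keeps its group and has the double bond to C6, and C4 and C8 are methylene carbons.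

The two barriers have one kind of zero: the reactant at its lowest located minimum; gaps of 1.0 kcal/mol or less are left uncalled; the numbers compared are electronic energies in the gas phase; each structure is the one optimised at B3LYP-D3(BJ)/def2-SVP, whatever the level of its energy.

The chloro member comes to a barrier of 12.6 kcal/mol at B3LYP/def2-SVP, the 4-nitrophenyl member to one of 11.5 kcal/mol, a gap of 1.1 kcal/mol with the 4-nitrophenyl member as the lower.

For the chloro member the barrier at B3LYP-D3(BJ)/def2-SVP is 12.1 kcal/mol, for the 4-nitrophenyl member it is 11.5 kcal/mol; the gap, 0.6 kcal/mol, is too close to call.

The change from B3LYP/def2-SVP to B3LYP-D3(BJ)/def2-SVP moves the chloro member's barrier by -0.5 kcal/mol and the 4-nitrophenyl member's by 0.0 kcal/mol; the gap, the 4-nitrophenyl member's barrier less the chloro member's, goes from -1.1 kcal/mol to -0.6 kcal/mol: a move of 0.5 kcal/mol.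

Across 123 counted pairs of 79 reactions in this class, a barrier's move has a median size of 0.2 kcal/mol, a gap's move one of 0.1 kcal/mol, and eight of ten gaps move by no more than 0.6 kcal/mol; among the 65 pairs with a called gap at B3LYP/def2-SVP the order is the same at B3LYP-D3(BJ)/def2-SVP for 59, the other way round for none and too close to call for 6; the count holds this pair too.

As for a further pair of this class, what the gap is at B3LYP/def2-SVP serves as the estimate at B3LYP-D3(BJ)/def2-SVP, and 0.6 kcal/mol is what eight of ten keep within; a barrier by itself moves by 0.2 kcal/mol in the median, at least twice as far as a gap (0.1 kcal/mol); these numbers are on the change of level alone, not on how true either level is.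

This pair's gap moves by 0.5 kcal/mol, within the 0.6 kcal/mol that eight of ten keep; the order of the two is called at B3LYP/def2-SVP and too close to call at B3LYP-D3(BJ)/def2-SVP.

How often such an estimate holds was counted on some computed cases of the class; for further cases it may hold less often.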